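Start with the ring ketone as drawn, `C[C:1]1=[CH:7]CCCC1=O`. It is a six-membered carbon ring with one double bond, between C1 and C7. C1 carries a methyl group and is joined directly to the carbonyl carbon. C7 carries one hydrogen and is joined on its other side to a ring methylene. The partner, `C=C[C:8]#[N+:6][O-:3]`, is a nitrile oxide with a vinyl group on its carbon end. Its three reacting atoms run C8, N6, O3, with the vinyl group on C8 and the oxygen O3 at the far end.

Those two ends have to land on the two carbons of the ring double bond, and there are two ways to do that. Path 1 joins C8 to C1 and O3 to C7: `C=C[C:8]#[N+:6][O-:3].C[C:1]1=[CH:7]CCCC1=O>>C=C[C:8]1=[N:6][O:3][C@H:7]2CCCC(=O)[C@@:1]12C`. Path 2 joins C8 to C7 and O3 to C1: `C=C[C:8]#[N+:6][O-:3].C[C:1]1=[CH:7]CCCC1=O>>C=C[C:8]1=[N:6][O:3][C@@:1]2(C)C(=O)CCC[C@@H:7]12`. Either way two new bonds form and a five-membered ring closes onto the six-membered one. C1-C7 drops to a single bond, and C8-N6 drops to a double bond. The vinyl group stays on C8, the methyl stays on C1, and the ketone stays a ketone. What differs is the neighbour that C1 picks up: C8 on path 1, O3 on path 2.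

A chemist looking at the drawing has something to reason from here. The forecaster reasoned that the carbonyl would make C7 the electron-poor end of the double bond. It mistook C8 for the nucleophilic end of the dipole, which in a nitrile oxide is the oxygen, and so reasoned that C8 would pair with C7. The forecaster thought that C1 would be a poor site for a new carbon-carbon bond, with its methyl and the carbonyl already in place. The forecaster expected that path 2 would lie below path 1 by a clear gap.

Unless something else is named, an energy here is an electronic energy at ωB97M-V/def2-TZVP on geometries from B3LYP-D3(BJ)/def2-SVP in the gas phase, and a barrier is counted from the separated molecules. The order of the two barriers comes first: the blind forecast that path 2 would have the lower barrier does not hold: the barrier in electronic energy above the separated molecules at ωB97M-V/def2-TZVP//B3LYP-D3(BJ)/def2-SVP in the gas phase on path 2, 13.9 kcal/mol, is higher than that on path 1, 11.1 kcal/mol. The blind forecast of 3.0 kcal/mol for the gap by which path 2 would lie below the other, both barriers taken in electronic energy above the separated molecules at ωB97M-V/def2-TZVP//B3LYP-D3(BJ)/def2-SVP in the gas phase, came out 5.8 kcal/mol too large.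

Set plainly side by side, the barrier in electronic energy above the separated molecules at ωB97M-V/def2-TZVP//B3LYP-D3(BJ)/def2-SVP in the gas phase of path 2 lies 2.8 kcal/mol above that of path 1. Path 1 is favoured over path 2, of the paths computed. At the product end of each path, the reaction energy in electronic energy between the separate, relaxed molecules of the two sides at ωB97M-V/def2-TZVP//B3LYP-D3(BJ)/def2-SVP in the gas phase on path 1, -46.3 kcal/mol, and that on path 2, -46.6 kcal/mol, are about the same.

Now to the saddle points themselves, where a chemist wants to see how the two new bonds are shaping up. The optimised structure on path 1 has 2.23 Å for C8-C1 and 2.20 Å for O3-C7 at the transition state of path 1. On path 2 the structure has 2.14 Å for C8-C7 and 2.42 Å for O3-C1 at the transition state of path 2. Lengths alone give only part of the story, and progress needs its own measure: the bond orders are of Wiberg's kind, in the IAO basis, at B3LYP-D3(BJ)/def2-SVP. Within path 2, C8-C7 is further along than O3-C1 at the transition state of path 2.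

How far has each saddle point come overall? In the calculation, the mean share of their change in bond order that the two forming bonds have made at the transition state of path 1, 29%, and that at the transition state of path 2, 26%, are about the same. Placed along the reaction, the transition state is early in both paths. The balance between the two forming bonds is the next thing to ask about, and a synchronicity value puts a figure on it: the synchronicity at the transition state of path 1, 1.00, is larger than that at the transition state of path 2, 0.71.

One more pair of barriers belongs beside these: the barrier in electronic energy above the separated molecules at B3LYP-D3(BJ)/def2-SVP in the gas phase on path 2, 8.7 kcal/mol, is higher than that on path 1, 6.7 kcal/mol.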